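`C[Si](C)(C)[C:4]([CH:2]=[CH2:3])=[CH2:6].O=[N+]([O-])[CH:9]=[CH2:7]>>C[Si](C)(C)[C:4]1=[CH:2][CH2:3][C@H:9]([N+](=O)[O-])[CH2:7][CH2:6]1`

`C[C:4]([CH:2]=[CH2:3])=[CH2:6].O=[N+]([O-])[CH:9]=[CH2:7]>>C[C:4]1=[CH:2][CH2:3][C@H:9]([N+](=O)[O-])[CH2:7][CH2:6]1`

As drawn, from left to right, either reaction is a Diels-Alder reaction.

The trimethylsilyl member carries a trimethylsilyl group on C4 where the methyl member carries a methyl group, and that is the single change between the two structures. In the trimethylsilyl member, silicon is bonded directly to C4 and bears three methyl groups. Everything else in the drawings is common to both members. The diene is an open chain of four carbons, C6, C4, C2 and C3, with double bonds at each end and methylene groups at C6 and C3. Its partner in both reactions is nitroethene, the dienophile, with the nitro group on C9 and a methylene end at C7. Two bonds form: C3-C9 forms and C6-C7 forms. No connection between atoms is lost. C3-C2 drops to a single bond, C4-C6 drops to a single bond and C9-C7 drops to a single bond, while C2-C4 rises to a double bond. C4 itself receives neither new bond, but it stands next to C6, which receives one. The varied group therefore sits one atom away from a bond-forming carbon. Each product is a six-membered carbon ring, a cyclohexene, with the nitro group on C9 and the varied group on the alkene carbon C4.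

The kind of energy and the medium stay the same throughout: electronic energy, in the gas phase; each structure is the one optimised at B3LYP-D3(BJ)/def2-SVP, whatever the level of its energy; at 1.0 kcal/mol or less a gap counts as too close to call; a barrier means, for both members, the height above the separated molecules.

The barriers at M06-2X/def2-TZVP are 10.3 kcal/mol for the trimethylsilyl member and 13.2 kcal/mol for the methyl member; the gap is 2.9 kcal/mol, and the lower barrier is the trimethylsilyl member's.

At ωB97M-V/def2-TZVP, the trimethylsilyl member has a barrier of 11.6 kcal/mol and the methyl member one of 14.5 kcal/mol, a gap of 2.9 kcal/mol with the trimethylsilyl member as the lower.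

Going from M06-2X/def2-TZVP to ωB97M-V/def2-TZVP, the barrier of the trimethylsilyl member moves by +1.3 kcal/mol, that of the methyl member by +1.3 kcal/mol: taken as the methyl member's barrier less the trimethylsilyl member's, the gap is +2.9 kcal/mol before the change and after, the same to the tenth.

Taking the counted pairs of the class together, 3,577 pairs of 3,821 reactions, 0.8 kcal/mol is the median size of a barrier's move and 0.2 kcal/mol that of a gap's; eight of ten gaps move by 0.3 kcal/mol or less; counted over the 1,957 pairs whose gap is called at M06-2X/def2-TZVP: the same order at ωB97M-V/def2-TZVP in 1,832, the other order in none, too close to call in 125; this pair is one of those counted.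

When a further pair of the class is taken up, what the gap is at M06-2X/def2-TZVP serves as the estimate at ωB97M-V/def2-TZVP, and eight of ten stay within 0.3 kcal/mol of that; a barrier by itself moves by 0.8 kcal/mol in the median, at least twice as far as a gap (0.2 kcal/mol); what is counted is what the change of level does to a pair's gap, not the error of either level.

This pair's own move of the gap, 0.0 kcal/mol, lies within the 0.3 kcal/mol that covers eight cases of ten; and the order stands: the lower barrier is the trimethylsilyl member's at M06-2X/def2-TZVP and at ωB97M-V/def2-TZVP.

How often such an estimate holds was counted on some computed cases of the class; for further cases it may hold less often.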